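`FC(F)(F)[C:2]#[N+:5][O-:8].CC/[CH:1]=[CH:4]/[N+](=O)[O-]`

A trifluoromethyl group sits on C2, an ethyl group on C1 and a nitro group on C4 in the reaction `FC(F)(F)[C:2]#[N+:5][O-:8].CC/[CH:1]=[CH:4]/[N+](=O)[O-]>>CC[C@H:1]1[C:2](C(F)(F)F)=[N:5][O:8][C@@H:4]1[N+](=O)[O-]`. The step drawn here, read from left to right, is a 1,3-dipolar cycloaddition of a nitrile oxide to an alkene. The first reactant is trifluoroacetonitrile oxide, a chain of C2, N5 and O8 with a triple bond between C2 and N5, a formal positive charge on N5 and a formal negative charge on O8. The second reactant is a nitroalkene whose C1-C4 double bond is drawn trans, and C1 and C4 each hold one hydrogen. The right side shows a single molecule, with a ring of five atoms: C1, C2, N5, O8 and C4. New on the product side are the C2-C1 bond and the O8-C4 bond. Of the bonds drawn on the left, none is gone entirely: C1-C4 drops to a single bond, and C2-N5 is a double bond in the product. The formal charges on N5 and O8 are gone. In the product, C2 bears the trifluoromethyl group and is bonded to C1 and N5. C1 and C4 are both drawn as stereocentres: C1 is bonded to C2, C4, the ethyl group and hydrogen, and C4 to O8, C1, the nitro group and hydrogen. The energies are electronic, in the gas phase; one set of geometries, optimised at B3LYP-D3(BJ)/def2-SVP, serves both levels; reaction energies are differences between the separate, relaxed molecules of the two sides. The reaction energy of this step is -46.7 kcal/mol at B3LYP-D3(BJ)/def2-SVP, -54.3 kcal/mol at ωB97M-V/def2-TZVP: the reaction energy shifts by -7.6 kcal/mol. In this class, with 1,539 steps counted, the shift has a median of -7.2 kcal/mol, eight of ten from -9.6 kcal/mol to -5.8 kcal/mol; this step, one of those counted, lies inside that span. As to a further step of the class, the estimate of the reaction energy at ωB97M-V/def2-TZVP is the value at B3LYP-D3(BJ)/def2-SVP less 7.2 kcal/mol; 2.4 kcal/mol is the margin, as far as that span reaches from the median; what the margin covers is the shift's spread among the counted steps, not the error of either level. On this step: -46.7 kcal/mol less 7.2 kcal/mol gives -53.9 kcal/mol, where ωB97M-V/def2-TZVP gives -54.3 kcal/mol, a gap of 0.4 kcal/mol, inside the margin.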